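Read the groups on and next to the reacting atoms straight off the drawing: `C/[N+:5]([CH2-:1])=[CH:6]\C#N.CC(C)(C)[CH:4]=[CH2:7]>>CC(C)(C)[C@@H:4]1[CH2:1][N:5](C)[C@H:6](C#N)[CH2:7]1`. The step drawn here, read from left to right, is a 1,3-dipolar cycloaddition of an azomethine ylide to an alkene.

In the ylide `C/[N+:5]([CH2-:1])=[CH:6]\C#N`, the central atom is N5, which carries the positive charge and a methyl group. One neighbour of N5 is C1, a methylene end with two hydrogens and the negative charge. The other neighbour is C6, joined to N5 by the drawn double bond; C6 bears one hydrogen and a cyano group. The alkene `CC(C)(C)[CH:4]=[CH2:7]` has a substituent at one end only. C7 is its unsubstituted methylene end, with two hydrogens. C4 bears one hydrogen and a tert-butyl group, whose quaternary carbon stands right next to the reacting atom. Nothing in the alkene carries a formal charge.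

Two bonds form. C6-C7 joins the cyano-bearing carbon of the ylide to the methylene end of the alkene, and C1-C4 joins the methylene end of the ylide to the carbon bearing the tert-butyl group. The alkene bond C7-C4 drops to a single bond, as does the ylide's N5-C6 double bond. The transition state has the endo shape.

What is new in the product `C[N:5]1[CH2:1][C@@H:4](C(C)(C)C)[CH2:7][C@H:6]1C#N` is a saturated five-membered ring of one nitrogen and four carbons. The formal charges of the ylide are gone, and N5 is a neutral amine nitrogen bearing its methyl group. C6 bears the cyano group, C4 bears the tert-butyl group, and each of these two carbons is drawn as a stereocentre.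

On geometries from B3LYP-D3(BJ)/def2-SVP throughout: electronic energies in the gas phase, with barriers from the separated molecules. At B3LYP-D3(BJ)/def2-SVP this step's barrier is 2.3 kcal/mol, at B3LYP-D3(BJ)/def2-TZVP 5.5 kcal/mol: a move by +3.2 kcal/mol. Among the 61 steps of its class computed alike the median move is +3.4 kcal/mol; between +2.9 kcal/mol and +4.0 kcal/mol lie eight of ten: this step lies inside that span. A next step of this class computed alike: its barrier at B3LYP-D3(BJ)/def2-SVP plus the class's median, give or take 0.6 kcal/mol, is what to expect at B3LYP-D3(BJ)/def2-TZVP: it held in eight of ten or more of these steps. For this step too the sum came within the allowance: 5.7 kcal/mol, 0.2 kcal/mol from its barrier at B3LYP-D3(BJ)/def2-TZVP; taken as it is, the barrier at B3LYP-D3(BJ)/def2-SVP misses that at B3LYP-D3(BJ)/def2-TZVP by 3.2 kcal/mol; this step is one of the 61 steps counted.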